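Notes for later. Start at the reactant end, with every bond as drawn on the left. One molecule is `Brc1ccc([C:7]#[N+:5][S-:3])cc1`. Read it from the right: S3 is bonded to N5, N5 is triple-bonded to C7, and C7 carries a benzene ring with a bromine atom in the para position. The formal charges are plus on N5 and minus on S3. The other molecule is `CS[CH:9]=[CH2:2]`. It has a double bond between C2 and C9; C2 is the bare methylene end, and C9 bears a hydrogen and the methylsulfanyl group.

The whole step as drawn is `Brc1ccc([C:7]#[N+:5][S-:3])cc1.CS[CH:9]=[CH2:2]>>CS[C@@H:9]1[S:3][N:5]=[C:7](c2ccc(Br)cc2)[CH2:2]1`. As drawn, from left to right, this step is a 1,3-dipolar cycloaddition of a nitrile sulfide to an alkene.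

Now the bookkeeping, straight off the drawing. C7-C2 forms and S3-C9 forms: two new bonds, each joining an end of one molecule to an end of the other. C2-C9 drops to a single bond. C7-N5 is drawn triple on the left and double on the right. The product holds a five-membered ring with a sulfur and a nitrogen side by side in it. In that ring S3 stands between N5 and C9, and C2 is a methylene between C7 and C9. The bromophenyl ring stays on C7 and the methylsulfanyl group stays on C9.

What I want from the path: the place of the transition state and the height of the barrier. Conventions: the level is B3LYP-D3(BJ)/def2-SVP in the gas phase and the energies are given in electronic energy, unless something else is named; a barrier is counted from the complex of the two partners. The bond orders are of Wiberg's kind, in the IAO basis and the charges are IAO charges.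

Walking the path from the reactant end, keep eyes on C7-C2 and S3-C9: at 25% of the stretch of the path in which the bonds change the electronic energy at B3LYP-D3(BJ)/def2-SVP in the gas phase is 11.5 kcal/mol above the complex of the two partners, with C7-C2 at 2.26 Å (bond order 0.26), S3-C9 at 3.02 Å (0.16).

Where does the transition state lie? The transition state comes at 28% of the stretch of the path in which the bonds change. Judged by how far the bond changes have come, the transition state is early.

And how high does it stand? The calculation gives an 11.6 kcal/mol barrier in electronic energy above the complex of the two partners at B3LYP-D3(BJ)/def2-SVP in the gas phase. Right beside it goes a 15.2 kcal/mol barrier in electronic energy above the complex of the two partners at ωB97M-V/def2-TZVP//B3LYP-D3(BJ)/def2-SVP in the gas phase. Along the path the bonds change in one stage.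

Next stop on the path, C7-C2 and S3-C9 again: at 76% of the stretch of the path in which the bonds change the electronic energy at B3LYP-D3(BJ)/def2-SVP in the gas phase is 14.6 kcal/mol below the complex of the two partners, with C7-C2 at 1.57 Å (bond order 0.93), S3-C9 at 2.44 Å (0.67).

The point at 76% of that stretch is not the path's end: its energy stands 20.5 kcal/mol above the minimum at the product end of the path. The step has a reaction energy in electronic energy between the minima at the two ends of the path at B3LYP-D3(BJ)/def2-SVP in the gas phase that comes to -35.1 kcal/mol. For steps of this kind the more reliable ωB97M-V/def2-TZVP puts the reaction energy about 10 kcal/mol lower than B3LYP-D3(BJ)/def2-SVP does, which would make it about -45 kcal/mol for this step.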